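`CC[C:3]#[N+:1][CH2-:4].Fc1ccc([C:5]#[CH:7])cc1>>CC[C:3]1=[N:1][CH2:4][CH:7]=[C:5]1c1ccc(F)cc1`

`CC[C:3]#[N+:1][CH2-:4].CC(C)[C:5]#[CH:7]>>CC[C:3]1=[N:1][CH2:4][CH:7]=[C:5]1C(C)C`

The two reactions drawn here belong to one class: read from left to right, each is a 1,3-dipolar cycloaddition of a nitrile ylide to an alkyne.

Same in both: the nitrile ylide, with an ethyl group on C3, C3 triple-bonded to N1, and N1 joined to C4. N1 carries the formal plus charge, and C4, a methylene end, carries the formal minus charge. Also the same: the partner is a terminal alkyne, C5 triple-bonded to C7, with one hydrogen on C7. In both reactions two bonds form, C3-C5 and C4-C7, and no bond breaks as drawn. C5-C7 drops to a double bond. The ylide's carbon-nitrogen triple bond is drawn as a double bond in the product. The one change is the group on C5: in the 4-fluorophenyl member it is a 4-fluorophenyl group, attached through a ring carbon, and in the isopropyl member an isopropyl group, attached through its central carbon. Note for later: this group sits directly on an atom that gains a bond. Each product is a five-membered ring with one nitrogen. Going round it, the atoms run C3, N1, C4, C7, C5. The ethyl group stays on C3, and the group on C5 stands on the neighbouring ring carbon.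

The geometries come from B3LYP-D3(BJ)/def2-SVP for both kinds of energy, the harmonic frequencies from the same level; gaps of 1.0 kcal/mol or less are left uncalled; all barriers here come from one level, B3LYP-D3(BJ)/def2-SVP, in the gas phase; both members' barriers are counted from the separated molecules; 298.15 K and 1 atm, ideal gas, are the conditions of the free energies; from two separated molecules a barrier in free energy also counts the free motion that is lost when the two move as one at the saddle point, which the electronic energy leaves out.

The barriers in electronic energy are 4.2 kcal/mol for the 4-fluorophenyl member and 5.8 kcal/mol for the isopropyl member; the 4-fluorophenyl member's is the lower by 1.6 kcal/mol.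

In free energy the barrier is 15.1 kcal/mol for the 4-fluorophenyl member and 18.3 kcal/mol for the isopropyl member, a gap of 3.2 kcal/mol with the 4-fluorophenyl member as the lower.

From electronic energy to free energy the 4-fluorophenyl member's barrier moves by +10.9 kcal/mol and the isopropyl member's by +12.5 kcal/mol; the isopropyl member's barrier less the 4-fluorophenyl member's makes a gap of +1.6 kcal/mol before the change and of +3.2 kcal/mol after, a move of 1.6 kcal/mol.

Taking the counted pairs of the class together, 164 pairs of 191 reactions, the sizes of the moves have these medians: 12.4 kcal/mol for a barrier, 0.5 kcal/mol for a gap; for eight of ten gaps the move is 1.1 kcal/mol or less; 113 of the pairs have a gap that is called in electronic energy: in free energy the order is kept in 100 of these, turned round in 1 and too close to call in 12; the count takes in this pair too.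

If a further pair of this class is in question, the gap in free energy is estimated as the gap in electronic energy, plus or minus 1.1 kcal/mol in eight cases of ten; the barriers themselves move at least twice as far: 12.4 kcal/mol in the median against 0.5 kcal/mol; what is counted is what the change of the kind of energy does to a pair's gap, not the error of the harmonic treatment.

The gap of this pair moves by 1.6 kcal/mol, which lies beyond the 1.1 kcal/mol that covers eight cases of ten; and the order stands: the lower barrier is the 4-fluorophenyl member's in electronic energy and in free energy.

How often such an estimate holds was counted on some computed cases of the class; for further cases it may hold less often.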